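What does it cost to hang a carbon bearing two fluorinated rings onto the carbon of a carbonyl group? Here is the step as drawn: `[O-][N+:3]([O-])=[C:8](c1ccccc1F)c1ccccc1F.[CH2:2]=[O:1]>>O=[N+:3]([O-])[C:8](c1ccccc1F)(c1ccccc1F)[CH2:2][O-:1]`. The step drawn here, read from left to right, is an addition of a nitronate to an aldehyde, the carbon-carbon step of the Henry reaction. Partner A is `[O-][N+:3]([O-])=[C:8](c1ccccc1F)c1ccccc1F`, which bears N3 and C8, and partner B is `[CH2:2]=[O:1]`, which bears O1 and C2.

Start with the drawing. C8 carries two benzene rings, each with a fluorine on the ring carbon next to the point of attachment, and C8 is doubly bonded to N3, which holds two oxygens. C2 is a methylene end, doubly bonded to O1. One new bond forms, C8-C2. C8-N3 drops to a single bond, C2-O1 drops to a single bond, one bond from N3 to oxygen rises to a double bond, and in the product a negative charge sits on O1.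

Three questions stand open. How far has the new bond come at the top of the path? Which partner hands over electrons? And what does it cost to bend each partner into shape?

One note on bookkeeping: charges are IAO charges and bond orders are Wiberg bond orders in the IAO basis, at B3LYP-D3(BJ)/ma-def2-SVP (with p functions on hydrogen). The saddle point has C8-C2 at 1.89 Å at the transition state, to set beside C8-C2 at 1.67 Å at the product end of the path. The same structure carries a bond order of 0.55 for C8-C2 at the transition state, next to a bond order of 1.02 for C8-N3 and a bond order of 1.41 for C2-O1. C8-C2 stands at 69% of its change in bond order, and this is a late transition state.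

Now the electrons. Partner A has given up 0.51 e of charge at the transition state, and partner B has taken up 0.51 e of charge at the transition state. Look at C2: it carries a charge of 0.16 e on C2 at the reactant end of the path and then a charge of 0.06 e on C2 at the transition state. Turning to the frontier orbitals, the gap from the HOMO of partner B to the LUMO of partner A at B3LYP-D3(BJ)/ma-def2-SVP (with p functions on hydrogen), 6.5 eV, is larger than the gap from the HOMO of partner A to the LUMO of partner B at B3LYP-D3(BJ)/ma-def2-SVP (with p functions on hydrogen), 3.5 eV.

Next come the energies, where the price of the step appears. The level is ωB97M-V/def2-TZVP//B3LYP-D3(BJ)/ma-def2-SVP (with p functions on hydrogen) in a conductor-like polarizable continuum model of dimethyl sulfoxide, the energies are given in electronic energy and a barrier is counted from the complex of the two partners, unless something else is named; the geometries were optimised in that medium too. Bending the two partners into their shapes at the saddle point is the outlay: the electronic distortion energy of partner A at B3LYP-D3(BJ)/ma-def2-SVP (with p functions on hydrogen) in a conductor-like polarizable continuum model of dimethyl sulfoxide, 12.8 kcal/mol, is smaller than that of partner B, 14.6 kcal/mol. The return on that outlay is an electronic interaction energy of -23.8 kcal/mol between the two distorted partners at the transition state at B3LYP-D3(BJ)/ma-def2-SVP (with p functions on hydrogen) in a conductor-like polarizable continuum model of dimethyl sulfoxide. The 12.8 kcal/mol of electronic energy to distort partner A, the 14.6 kcal/mol of electronic energy to distort partner B and the electronic interaction energy of -23.8 kcal/mol between them add up to the barrier of 3.6 kcal/mol in electronic energy above the separated molecules at B3LYP-D3(BJ)/ma-def2-SVP (with p functions on hydrogen) in a conductor-like polarizable continuum model of dimethyl sulfoxide.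

For the height of the step itself, the calculation gives a 6.9 kcal/mol barrier at ωB97M-V/def2-TZVP//B3LYP-D3(BJ)/ma-def2-SVP (with p functions on hydrogen) in a conductor-like polarizable continuum model of dimethyl sulfoxide, in electronic energy, above the complex of the two partners. Where does the step end? The path closes on a 3.9 kcal/mol reaction energy at ωB97M-V/def2-TZVP//B3LYP-D3(BJ)/ma-def2-SVP (with p functions on hydrogen) in a conductor-like polarizable continuum model of dimethyl sulfoxide, in electronic energy, between the minima at the two ends of the path.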